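The question is which bonds change in the step `C[Si](C)(C)C[C:5]#[N+:4][N-:1][CH:6]=[CH2:7]>>C[Si](C)(C)C[C:5]1=[N:4][N:1]=[CH:6][CH2:7]1`, where its transition state lies on the path, and how high its barrier is.

C5 carries the trimethylsilylmethyl group and is triply bonded to N4, which bears the formal positive charge. N4 is joined to N1, which bears the formal negative charge. N1 carries the vinyl group, with C6 as the inner carbon, bearing one hydrogen, and C7 as the methylene end. C5 and C7 are the two ends of this chain.

As drawn, from left to right, this step is a 1,5-electrocyclisation of an N-vinyl nitrile imine.

The product `C[Si](C)(C)C[C:5]1=[N:4][N:1]=[CH:6][CH2:7]1` holds a five-membered ring. C5-C7 is the new bond. N1-C6 rises to a double bond, and C6-C7 drops to a single bond. C5-N4, drawn triple in the reactant, is drawn double in the product.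

The charges are IAO charges and the bond orders are of Wiberg's kind, in the IAO basis, at B3LYP-D3(BJ)/def2-SVP.

How far has the new bond come at the saddle point, and where do its neighbours stand? The optimised structure has a C5-C7 distance of 2.39 Å at the transition state and a single imaginary frequency of 441i cm-1. The new bond ends with a C5-C7 distance of 1.51 Å at the product end of the path. The saddle point carries a C5-C7 bond order of 0.33 at the transition state, and C5-C7 has covered 26% of the way to its product bond order. Alongside it stand a C5-N4 bond order of 2.01, an N1-C6 bond order of 1.37 and a C6-C7 bond order of 1.55. The link between the two nitrogens shows an N1-N4 bond order of 1.31.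

Where on the path does this structure lie? The saddle point is early, and along the path the bonds change in one stage.

Does charge collect on either end of the forming bond? The calculation places 0.01 e on C5 at the reactant end of the path and 0.08 e on C5 at the transition state. For the methylene end it places -0.38 e on C7 at the reactant end of the path and -0.39 e on C7 at the transition state.

How high is the climb to this saddle point? Here energies are given in free energy (harmonic, 1 M) at B3LYP-D3(BJ)/def2-TZVP//B3LYP-D3(BJ)/def2-SVP in the gas phase, unless something else is named, and a barrier is counted from the reactant at its lowest located minimum. The step has a 16.1 kcal/mol barrier in free energy (harmonic, 1 M) above the reactant at its lowest located minimum at B3LYP-D3(BJ)/def2-TZVP//B3LYP-D3(BJ)/def2-SVP in the gas phase.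

Does a continuum of acetonitrile alter this picture? In the computed energies, going from the gas phase to the SMD (solvation model based on density) continuum model of acetonitrile at B3LYP-D3(BJ)/def2-SVP, in electronic energy, moves the barrier, counted from the reactant at its lowest located minimum, by 0.6 kcal/mol, which counts as about the same.

Where does the step end? The ring closure comes out with a reaction energy in free energy (harmonic, 1 M) between the separate, relaxed molecules of the two sides at B3LYP-D3(BJ)/def2-TZVP//B3LYP-D3(BJ)/def2-SVP in the gas phase that comes to -33.7 kcal/mol. For steps of this kind the more reliable ωB97M-V/def2-TZVP puts the reaction energy about 11 kcal/mol lower than B3LYP-D3(BJ)/def2-TZVP does, which would make it about -45 kcal/mol in free energy for this step.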